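For the step `CNC(=O)[C@:2]12C[C@H](C(N)=O)[C@H:7]([N:6]=[N:4]1)[N:9]=[N:5]2>>CNC(=O)[C:2]1=[N:4][N:6]=[CH:7][C@@H](C(N)=O)C1.[N:9]#[N:5]`, how high is the barrier, how long are the two breaking bonds at the transition state, and where on the path does that transition state lie?

The forecaster saw the structures, the bonds that change, the level and the medium, and it saw no number of the calculation. As drawn, from left to right, this step is a retro-Diels-Alder loss of dinitrogen from the bridged adduct of an azine and an alkene or allene. The drawing of `CNC(=O)[C@:2]12C[C@H](C(N)=O)[C@H:7]([N:6]=[N:4]1)[N:9]=[N:5]2` shows a bicyclic framework with C2 and C7 as its two bridgehead atoms. Two azo bridges, N6-N4 and N5-N9, join these atoms. The third bridge holds a methylene carbon next to C2 and, next to C7, a ring carbon bearing an amide group. C2 also carries the methylamide group, and C7 carries a hydrogen. The products are `CNC(=O)[C:2]1=[N:4][N:6]=[CH:7][C@@H](C(N)=O)C1` and `[N:9]#[N:5]`, and the first of these is a six-membered ring. Reading across the arrow, C2-N5 and N9-C7 break, C2-N4 and C7-N6 each rise to a double bond, N6-N4 drops to a single bond, and N5-N9 leaves as dinitrogen.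

The forecaster reasoned that the formation of dinitrogen would give an enormous driving force. It expected a cyclic transition state reached without large distortion. The forecaster concluded that the barrier should be low. The forecaster reasoned that the amide group on C2 would conjugate with the developing C2-N4 double bond. C2-N5 should then be the longer breaking bond at the transition state. The forecaster judged that N9-C7 at the simple methine carbon C7 would stretch slightly less. Both bonds should be only partly broken at the saddle point, with the product double bonds not yet complete. The forecaster concluded that the transition state would be central.

Now the answer from the calculation, beginning with the energies. The setting, unless another is named: free energy (low modes after Grimme, 1 atm), ωB97M-V/def2-TZVP//B3LYP-D3(BJ)/def2-SVP, the gas phase, with a barrier measured from the reactant at its lowest located minimum. For the passage from the reactant to the two products, the calculation arrives at a reaction energy of -56.0 kcal/mol between the separate, relaxed molecules of the two sides, in free energy (low modes after Grimme, 1 atm) at ωB97M-V/def2-TZVP//B3LYP-D3(BJ)/def2-SVP in the gas phase. The path has a single stage. The step has a 7.6 kcal/mol barrier above the reactant at its lowest located minimum, in free energy (low modes after Grimme, 1 atm) at ωB97M-V/def2-TZVP//B3LYP-D3(BJ)/def2-SVP in the gas phase. The blind forecast of 14.0 kcal/mol for the barrier in free energy (low modes after Grimme, 1 atm) above the reactant at its lowest located minimum at ωB97M-V/def2-TZVP//B3LYP-D3(BJ)/def2-SVP in the gas phase turned out 6.4 kcal/mol too high.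

Next come the two breaking bonds. The optimised structures have C2-N5 at 1.50 Å at the reactant end of the path and C2-N5 at 1.83 Å at the transition state. The forecast of 2.15 Å for C2-N5 turned out 0.32 Å too long. The other breaking bond appears with N9-C7 at 1.48 Å at the reactant end of the path and N9-C7 at 1.74 Å at the transition state. The forecast of 2.05 Å for N9-C7 turned out 0.31 Å too long. Side by side, C2-N5 at the transition state, 1.83 Å, is longer than N9-C7, 1.74 Å.

The last question concerns the look of the saddle point, and bond orders speak to it. By bond order is meant the Wiberg bond order in the IAO basis, by charge the IAO charge, at B3LYP-D3(BJ)/def2-SVP. The breaking bonds carry a bond order of 0.55 for C2-N5 at the transition state and a bond order of 0.63 for N9-C7. The ring that stays carries a bond order of 1.25 for C2-N4, a bond order of 1.24 for C7-N6 and a bond order of 1.56 for N6-N4. The leaving unit has a bond order of 2.32 for N5-N9. C2-N5 stands at 42% of its change in bond order, and N9-C7 stands at 35% of its change in bond order. The two breaking bonds have made 38% of their change in bond order on average, and the calculation adds a synchronicity of 0.91 at the transition state. The blind forecast that the transition state would be central does not hold: the saddle point is early.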